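How high is the barrier of this step, when one saddle point can be quoted as several different numbers?

Let us start with the molecules, because they come before any number. The reaction as drawn is `N#C[C:6]1=[CH:2]CC[CH:5]=[CH:1]1.CCOC(=O)[C:7]#[CH:9]>>CCOC(=O)[C:7]1=[CH:9][C@H:5]2CC[C@@H:2]1[C:6](C#N)=[CH:1]2`. In the ring of the first partner, the cyano group sits on C6, right next to the reacting carbon C2. The other reacting carbon of that ring, C5, carries a hydrogen and no group, and two methylene groups link C2 and C5. On the alkyne, the ester group sits directly on C7, and C9 at the other end carries a hydrogen. Two bonds form, C2-C7 and C5-C9. As drawn, C2-C6 and C1-C5 drop to a single bond, C7-C9 drops from a triple to a double bond, and C6-C1 rises to a double bond. C2, C6, C1, C5, C9 and C7 then close a ring of six atoms in the product.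

As drawn, from left to right, this step is a Diels-Alder reaction with an alkyne as the dienophile.

Turning an acyl group about its bond to the alkyne carbon can give more than one saddle point, and only one of them is given here, so its barrier is not shown to be the lowest; in a check of twelve reactions of ester and ketone alkynes (b3lyp-d3bj with def2-svp, three starts each, one group turned) two or three were found, the next about as high as the lowest on ten.

The forecaster reasoned that the cyano group would make the diene a poor donor. It expected the ester group to withdraw as well, so that both partners should be electron-poor and their orbital gap should be wider. That mismatch should push the barrier up, and the ring that locks the diene in its reactive shape should offset part of the penalty. An alkyne was thought to be somewhat less reactive than a matching alkene. For the whole step, the forecaster reasoned that the change should be strongly exothermic. It mistakenly expected a smaller gain than with an alkene partner because the product would keep two double bonds inside a bicyclic cage, whereas an alkyne as a rule releases more energy in such an addition than a matching alkene. It also expected the cyano group to lose some conjugation.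

Now the numbers, and the convention comes first: unless the sentence names something else, read every energy as electronic energy at ωB97M-V/def2-TZVP on geometries from B3LYP-D3(BJ)/def2-SVP in the gas phase and every barrier as measured from the separated molecules. The calculation finds a 16.8 kcal/mol barrier at ωB97M-V/def2-TZVP//B3LYP-D3(BJ)/def2-SVP in the gas phase, in electronic energy, above the separated molecules for this step. The blind forecast of 22.0 kcal/mol for the barrier in electronic energy above the separated molecules at ωB97M-V/def2-TZVP//B3LYP-D3(BJ)/def2-SVP in the gas phase proved 5.2 kcal/mol too high.

Next comes the method. One set of structures, the saddle point and the minima on both sides as optimised at B3LYP-D3(BJ)/def2-SVP, gives a barrier in electronic energy above the separated molecules in the gas phase of 10.0 kcal/mol at B3LYP-D3(BJ)/def2-SVP, 9.1 kcal/mol at B3LYP-D3(BJ)/6-31G(d), 13.7 kcal/mol at M06-2X/6-31G(d), 8.4 kcal/mol at PBE0-D3(BJ)/def2-SVP and 16.8 kcal/mol at ωB97M-V/def2-TZVP.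

Each of these can be set against the value from the geometry's own method. With the basis set changed, with B3LYP-D3(BJ)/def2-SVP as the reference, B3LYP-D3(BJ)/6-31G(d)//B3LYP-D3(BJ)/def2-SVP moves the barrier, counted from the separated molecules, by no more than 0.9 kcal/mol, in electronic energy in the gas phase: the two values count as about the same. Turning to another functional, with B3LYP-D3(BJ)/def2-SVP as the reference, M06-2X/6-31G(d)//B3LYP-D3(BJ)/def2-SVP gives a barrier, counted from the separated molecules, that is 3.7 kcal/mol higher, in electronic energy in the gas phase. In the same comparison, with B3LYP-D3(BJ)/def2-SVP as the reference, PBE0-D3(BJ)/def2-SVP//B3LYP-D3(BJ)/def2-SVP gives a barrier, counted from the separated molecules, that is 1.6 kcal/mol lower, in electronic energy in the gas phase.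

That leaves the place where the step leads. The path has a -53.2 kcal/mol reaction energy at ωB97M-V/def2-TZVP//B3LYP-D3(BJ)/def2-SVP in the gas phase, in electronic energy, between the minima at the two ends of the path. The same path shows a -52.1 kcal/mol reaction energy at B3LYP-D3(BJ)/def2-SVP in the gas phase, in electronic energy, between the minima at the two ends of the path. Its two sides give a -59.5 kcal/mol reaction energy at ωB97M-V/def2-TZVP//B3LYP-D3(BJ)/def2-SVP in the gas phase, in electronic energy, between the separate, relaxed molecules of the two sides. The blind forecast of -32.0 kcal/mol for the reaction energy in electronic energy between the separate, relaxed molecules of the two sides at ωB97M-V/def2-TZVP//B3LYP-D3(BJ)/def2-SVP in the gas phase proved 27.5 kcal/mol too high.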